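As drawn, `C[N:5]([C:4](OC1CC1)=[O:9])[Si:6](C)(C)C>>C/[N:5]=[C:4](\OC1CC1)[O:9][Si:6](C)(C)C` starts from a neutral carbamate whose nitrogen, N5, carries three groups: a methyl group, a trimethylsilyl group attached through Si6, and the carbonyl carbon C4. Next to N5, C4 bears a doubly bonded oxygen, O9, and a second oxygen that links it to a cyclopropyl group. The step drawn here, read from left to right, is a 1,3-shift of a silyl group from nitrogen to oxygen.

In the reactant `C[N:5]([C:4](=[O:9])OC1CC1)[Si:6](C)(C)C`, Si6 is bonded to N5 and to three methyl groups, and O9 has C4 as its sole neighbour. N5 and O9 are both attached to C4, so the chain of N5, C4 and O9 connects the old silicon site to the new one. All the bonds that change lie among these four atoms. The bond Si6-O9 forms and Si6-N5 breaks. N5-C4 rises to a double bond, and C4-O9 drops to a single bond. C4 has the same three neighbours on both sides: N5, O9 and the oxygen of the cyclopropyl ether. The cyclopropyl group keeps its ring of three carbons, and none of its bonds appears among those that change. The methyl groups likewise stay on their atoms, and no atom carries a formal charge on either side. The product `C/[N:5]=[C:4](\OC1CC1)[O:9][Si:6](C)(C)C` is new in two respects: N5 now bears the methyl group and a double bond to C4, and O9 now bears the trimethylsilyl group.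

Both barriers count from the reactant at its lowest located minimum, at B3LYP-D3(BJ)/def2-SVP in the gas phase, with geometries and harmonic frequencies of that level; in this class one molecule passes through the saddle point. Added here is the change in zero-point energy, the energy that a molecule's vibrations keep even at absolute zero. In electronic energy 24.3 kcal/mol, with zero-point energy 23.5 kcal/mol: this reaction's correction comes to -0.8 kcal/mol. Over 104 counted reactions of the class: a median of -0.5 kcal/mol, -0.8 kcal/mol to -0.3 kcal/mol for four in five. Among these reactions a correction of -0.5 kcal/mol brought the electronic barrier to the one with zero-point energy, within a margin of 0.3 kcal/mol, in at least four cases in five. What the median correction gives here, 23.8 kcal/mol, misses the computed 23.5 kcal/mol by 0.3 kcal/mol: inside the margin.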